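Let us begin with what the forecaster could see: the structures and the bonds that change. It could see no number from the calculation. We write the same reaction on the board, `COC[c:9]1o[cH:7][cH:5][cH:1]1.O=[N+]([O-])[CH:4]=[CH2:3]>>COC[C@:9]12O[C@H:7]([CH:5]=[CH:1]1)[CH2:3][C@@H:4]2[N+](=O)[O-]`.

The step drawn here, read from left to right, is a Diels-Alder reaction.

Partner A is `COC[c:9]1[cH:1][cH:5][cH:7]o1`, which bears C1, C5, C7 and C9, and partner B is `[CH2:3]=[CH:4][N+](=O)[O-]`, which bears C3 and C4.

Let us read the drawing together. Partner A is a five-membered ring with one oxygen, and both C9 and C7 sit next to that oxygen. C9 carries the methoxymethyl group and C7 carries a hydrogen. In partner B, C4 carries the nitro group and C3 is the methylene end. Two bonds form, C9-C4 and C7-C3, and the ring oxygen ends up as a bridge between C9 and C7. In the drawing, C1-C5 rises to a double bond, C9-C1 and C5-C7 each drop to a single bond, and C4-C3 drops to a single bond.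

Now we retell the reasoning from those structures alone. One would expect the nitro group to pull electron density out of the alkene. The forecaster reasoned that the ring would give up part of its stabilisation on the way to the adduct. It expected this cost to weigh on the barrier. The forecaster argued that counting free energy from separated molecules would add an entropic penalty to the electronic barrier. The forecaster judged C9 to be the more substituted end and C7 an open carbon bearing hydrogen. It reasoned that C3 would be the site where a new bond forms first, since charge pushed toward C4 would spread onto the nitro oxygens. The forecaster expected C7-C3 to be well along at the transition state and C9-C4 to lag. The forecaster expected a central transition state overall.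

Now we turn to the calculation. The saddle point has a single imaginary frequency of 480i cm-1, and the path runs in one stage.

Take C7-C3 at that point. The optimised structure has C7-C3 at 1.95 Å at the transition state. The forecast of 2.15 Å for C7-C3 was 0.20 Å too long.

On the methoxymethyl side of the ring we read C9-C4 at 2.36 Å. The forecast of 2.75 Å for C9-C4 was 0.39 Å too long.

The adduct closes with C7-C3 at 1.56 Å at the product end of the path and C9-C4 at 1.59 Å.

Lengths alone leave the electrons out, so we change our scale. The charges are IAO charges and the bond orders are of Wiberg's kind, in the IAO basis, at B3LYP-D3(BJ)/def2-SVP.

How far has each new bond come? The saddle point carries a C7-C3 bond order of 0.54 at the transition state and a C9-C4 bond order of 0.27. C7-C3 has covered 55% of the way to its product bond order, and C9-C4 has covered 29% of the way to its product bond order. The two forming bonds have made 42% of their change in bond order on average.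

What is the overall look of this structure? The blind forecast that the transition state would be central holds: this is a central transition state.

As for the sequence, along the path C7-C3 changes before C9-C4. We look next at the motion across the saddle point, where of the stretching of the two forming bonds in the imaginary mode, C7-C3 makes up 79%.

What do the old bonds look like at that moment? Around the ring we find a C1-C5 bond order of 1.56 at the transition state, a C9-C1 bond order of 1.31 and a C5-C7 bond order of 1.24. The alkene link has a C4-C3 bond order of 1.37.

How much charge crosses between the molecules? Here partner A has given up 0.24 e of charge at the transition state, and partner B has taken up 0.24 e of charge at the transition state.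

That leaves the question of what the step costs. Before any energy goes on the board, we fix the convention: barriers are counted from the separated molecules; unless something else is named they are given in free energy (low modes after Grimme, 1 M), in the gas phase, at M06-2X/def2-TZVP//B3LYP-D3(BJ)/def2-SVP.

We begin with the electronic accounts of the two molecules. The 18.9 kcal/mol of electronic energy to distort partner A, the 13.4 kcal/mol of electronic energy to distort partner B and the electronic interaction energy of -24.4 kcal/mol between them add up to the barrier of 7.9 kcal/mol in electronic energy above the separated molecules at B3LYP-D3(BJ)/def2-SVP in the gas phase.

Between the two ends of the step the calculation has a reaction energy in free energy (low modes after Grimme, 1 M) between the separate, relaxed molecules of the two sides at M06-2X/def2-TZVP//B3LYP-D3(BJ)/def2-SVP in the gas phase that comes to 1.4 kcal/mol.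

The climb to the saddle point comes out as a 26.2 kcal/mol barrier in free energy (low modes after Grimme, 1 M) above the separated molecules at M06-2X/def2-TZVP//B3LYP-D3(BJ)/def2-SVP in the gas phase. The blind forecast of 26.0 kcal/mol for the barrier in free energy (low modes after Grimme, 1 M) above the separated molecules at M06-2X/def2-TZVP//B3LYP-D3(BJ)/def2-SVP in the gas phase was 0.2 kcal/mol too low, which counts as a hit. For steps of this kind ωB97M-V/def2-TZVP puts the reaction energy about 3 kcal/mol lower than M06-2X/def2-TZVP does, which would make it about -2 kcal/mol in free energy for this step. Whether the step is uphill or downhill therefore depends on the level.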